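`C1C[N+:4]([O-:7])=[CH:8]C1.c1coc([C:9]#[CH:1])n1>>c1coc([C:9]2=[CH:1][C@H:8]3CCC[N:4]3[O:7]2)n1`

`C1C[N+:4]([O-:7])=[CH:8]C1.FC(F)[C:9]#[CH:1]>>FC(F)[C:9]1=[CH:1][C@@H:8]2CCC[N:4]2[O:7]1`

Taken from left to right as drawn, the one reaction is a 1,3-dipolar cycloaddition of a nitrone to an alkyne and so is the other.

Both the oxazol-2-yl member and the difluoromethyl member start from the same nitrone, a ring of five atoms in which N4 is double-bonded to C8 and also holds O7, with a formal plus charge on N4 and a formal minus charge on O7. C8 has one hydrogen, and three methylene groups complete the ring between C8 and N4. The partner on the left-hand side is a terminal alkyne in each member: C1 has a hydrogen and a triple bond to C9. On the right-hand side stands one neutral molecule with two fused rings: the nitrone's ring, and a new ring of five atoms running O7, N4, C8, C1, C9. Two bonds are new, C8-C1 and O7-C9. C8-N4 drops to a single bond, and C1-C9 drops to a double bond. No bond is cut outright, and the formal charges are gone. The one group that changes stands on C9: in the oxazol-2-yl member it is an oxazole ring joined through the carbon between its oxygen and nitrogen, in the difluoromethyl member a carbon with two fluorines and one hydrogen. On both sides of each reaction this group is bonded directly to C9, an atom whose bonds change.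

Structures are not part of the comparison: reactants and products are those optimised at B3LYP-D3(BJ)/def2-SVP for both levels; a reaction energy is, for both members, the difference between the separate, relaxed molecules of the two sides, left-hand side subtracted from right-hand side; only the level changes; the reaction energies stay electronic and in the gas phase; lower means further towards the negative; at 1.0 kcal/mol or less apart, two reaction energies are too close to call.

The oxazol-2-yl member has a reaction energy of -51.1 kcal/mol at B3LYP-D3(BJ)/def2-SVP, the difluoromethyl member one of -53.4 kcal/mol; the two differ by 2.3 kcal/mol, with the difluoromethyl member the lower.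

At B3LYP-D3(BJ)/def2-TZVP the reaction energy of the oxazol-2-yl member is -43.8 kcal/mol and that of the difluoromethyl member -45.7 kcal/mol, so that the difluoromethyl member lies 1.9 kcal/mol lower.

The difluoromethyl member's reaction energy less the oxazol-2-yl member's equals the energy of an exchange on paper, in which the difluoromethyl member's reaction runs forwards and the oxazol-2-yl member's backwards.

On going from B3LYP-D3(BJ)/def2-SVP to B3LYP-D3(BJ)/def2-TZVP the reaction energy of the oxazol-2-yl member shifts by +7.3 kcal/mol, the one of the difluoromethyl member by +7.7 kcal/mol; with its sign, the difference is -2.3 kcal/mol before and -1.9 kcal/mol after the change, 0.4 kcal/mol apart.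

From 307 reactions of this class 301 pairs were formed and counted: a reaction energy shifts by 7.6 kcal/mol in the median, a difference by 0.6 kcal/mol (sizes only); eight in ten differences change by 1.0 kcal/mol at most; 193 pairs can be ranked at B3LYP-D3(BJ)/def2-SVP, and at B3LYP-D3(BJ)/def2-TZVP the ranking is unchanged in 177, reversed in none and lost, as too close, in 16; this pair was itself counted.

In the case of one more pair from this class, take the difference at B3LYP-D3(BJ)/def2-TZVP to be its value at B3LYP-D3(BJ)/def2-SVP: within 1.0 kcal/mol of that value eight times out of ten; of the 193 ranked pairs the ranking survives in 177; single reaction energies are shifted at least twice as much, 7.6 kcal/mol against 0.6 kcal/mol in the median; what is measured is the change of level, not the error of either level.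

For this pair the rule is off by 0.4 kcal/mol, a miss within the 1.0 kcal/mol that covers eight pairs in ten; at B3LYP-D3(BJ)/def2-SVP as at B3LYP-D3(BJ)/def2-TZVP, the lower reaction energy belongs to the difluoromethyl member.

How often such an estimate holds was counted on some computed cases of the class; for further cases it may hold less often.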